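In `Cl/[CH:6]=[CH:3]\[CH:2]=[CH2:1].N#C[C:9]#[CH:5]>>N#C[C:9]1=[CH:5][CH2:1][CH:2]=[CH:3][C@@H:6]1Cl` the bonds to be made are C1-C5 and C6-C9, and no bond has to be broken outright. As drawn, from left to right, this step is a Diels-Alder reaction with an alkyne as the dienophile.

The diene `[CH2:1]=[CH:2]/[CH:3]=[CH:6]\Cl` is a chlorobutadiene: a chain of four carbons, C1, C2, C3 and C6, with the double bonds C1-C2 and C3-C6 joined through the single bond C2-C3. C1 is an unsubstituted methylene end. C6, the other end, carries one hydrogen and the chlorine, and as drawn the chlorine and C2 stand on the same side of the C3-C6 double bond. C2 and C3 carry one hydrogen each. The dienophile `[CH:5]#[C:9]C#N` is cyanoacetylene, with the triple bond C5-C9. C5 carries a hydrogen and C9 carries the cyano group, whose own triple bond stands unchanged on both sides of the reaction.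

The pairing of the ends is fixed by the labels: the methylene end C1 bonds to C5, the carbon bearing hydrogen, and the chlorine-bearing end C6 bonds to C9, the carbon bearing the cyano group. C1-C2 drops to a single bond, and so does C3-C6. C2-C3 rises to a double bond, and C5-C9 drops to a double bond.

The product `N#C[C:9]1=[CH:5][CH2:1][CH:2]=[CH:3][C@@H:6]1Cl` holds a new six-membered carbon ring, in which C1 is a methylene group and C6 is a stereocentre bearing the chlorine and one hydrogen, while C9 keeps the cyano group and C5 keeps its hydrogen.

On geometries from B3LYP-D3(BJ)/def2-SVP throughout: electronic energies in the gas phase, with barriers from the separated molecules. 25.2 kcal/mol at M06-2X/def2-TZVP, 26.0 kcal/mol at ωB97M-V/def2-TZVP: this step's barrier moves by +0.8 kcal/mol between the two. The class's own record, 78 steps computed alike: a median move of +0.1 kcal/mol, eight of ten from -0.5 kcal/mol to +0.7 kcal/mol: this step lies over the upper end of that span. A small median move, +0.1 kcal/mol: on a next step of this class computed alike allow for 0.6 kcal/mol around the barrier at M06-2X/def2-TZVP with the median added: so near the sum came to the barrier at ωB97M-V/def2-TZVP in eight of ten or more of these steps. On this step itself 25.2 kcal/mol with the median added gives 25.3 kcal/mol, 0.7 kcal/mol from the 26.0 kcal/mol at ωB97M-V/def2-TZVP: outside that allowance.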